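`CCOc1ccc(-[n:9]2[n:2][n:5][c:4](C)[n:8]2)cc1`

What sits on the reacting atoms? As drawn, a para-ethoxyphenyl group stands on N9 and a methyl group on C4, in the reaction `CCOc1ccc(-[n:9]2[n:2][n:5][c:4](C)[n:8]2)cc1>>CCOc1ccc([N-:9][N+:8]#[C:4]C)cc1.[N:2]#[N:5]`.

As drawn, from left to right, this step is a loss of dinitrogen from a 2-substituted tetrazole to a nitrile imine.

What is the ring in `CCOc1ccc(-[n:9]2[n:2][n:5][c:4](C)[n:8]2)cc1`? It has five members, four nitrogens and one carbon. Read round from the aryl-bearing atom, they run N9, N2, N5, C4, N8, with N8 bonded back to N9. N2, N5 and N8 carry no substituent.

Which bonds break? C4-N5 breaks, and N9-N2 breaks. Two ring bonds are lost, and N2 and N5 leave the ring as a pair.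

What do the products look like? N2 and N5 make up `N#N`, with a triple bond between them as drawn. The other product is the open chain `C[C:4]#[N+:8][N-:9]c1ccc(OCC)cc1`: the aryl group on N9, then N8, then C4 with its methyl group. N9 has two neighbours, the aryl carbon and N8, and carries a formal negative charge. N8 carries a formal positive charge. C4-N8 is drawn as a triple bond, and the methyl carbon is the other neighbour of C4.

Every barrier is taken from the reactant at its lowest located minimum; a solvent model enters by single points alone, on the geometries optimised in the gas phase; the level is B3LYP-D3(BJ)/def2-SVP throughout, and the kind of energy is electronic.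

This step's barrier is 41.1 kcal/mol in a conductor-like polarizable continuum model of acetonitrile and 41.9 kcal/mol in the SMD (solvation model based on density) continuum model of acetonitrile: the change of model shifts the barrier by +0.8 kcal/mol.

With 274 steps of this class counted, the barrier shifts by a median of +1.1 kcal/mol, in eight of ten steps by +0.7 kcal/mol to +1.3 kcal/mol; this step belongs to those counted and lies within that span.

For a further step that belongs to this class, the barrier in the conductor-like model of acetonitrile plus 1.1 kcal/mol serves as the estimate of the one in the SMD model of acetonitrile; that estimate has a margin of 0.4 kcal/mol, the span's greatest distance from the median; the margin tells how well the one model's barrier can stand in for the other's, nothing on either model's accuracy.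

This step's barrier by the rule is 41.1 kcal/mol plus 1.1 kcal/mol, which is 42.2 kcal/mol; the calculation in the SMD model of acetonitrile gives 41.9 kcal/mol; the two lie 0.3 kcal/mol apart, inside the margin; with nothing added the gap would be 0.8 kcal/mol.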